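`C/[N:3]=[CH:1]/[O:8][CH:6]=O>>C[N:3]([CH:1]=[O:8])[CH:6]=O`

`CCC[C:6](=O)[O:8]/[CH:1]=[N:3]/C>>CCC[C:6](=O)[N:3](C)[CH:1]=[O:8]`

Read from left to right, both reactions drawn here are of one class: each is a Mumm rearrangement.

The hydrogen member and the propyl member share one reacting core. N3, which carries a methyl group, is double-bonded to C1; C1 carries a hydrogen and O8; and O8 is joined to the carbonyl carbon C6. In each reactant, O8 and C1 thus lie between C6 and N3. In both reactions, N3-C6 forms and O8-C6 breaks, so C6 is transferred from oxygen to nitrogen. As drawn, C1-O8 rises to a double bond and C1-N3 drops to a single bond. The one group that is changed sits on C6: a hydrogen in the hydrogen member, a propyl group in the propyl member. It therefore stands directly on the atom that gains the bond to N3 and loses the bond to O8. Each product is an imide, with N3 bonded to its methyl group, C1 and C6. The product of the hydrogen member carries two formyl groups; that of the propyl member carries one formyl group and one butanoyl group.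

Either member's barrier starts from the reactant at its lowest located minimum; a gap is called only where it is larger than 1.0 kcal/mol; the geometries come from B3LYP-D3(BJ)/def2-SVP for both levels; every barrier below is an electronic energy in the gas phase.

The hydrogen member comes to a barrier of 22.8 kcal/mol at B3LYP-D3(BJ)/def2-SVP, the propyl member to one of 22.6 kcal/mol: the two lie 0.2 kcal/mol apart, too close to call.

For the hydrogen member the barrier at ωB97M-V/def2-TZVP is 23.8 kcal/mol, for the propyl member it is 24.9 kcal/mol; the gap is 1.1 kcal/mol, and the lower barrier is the hydrogen member's.

The barriers move by +1.0 kcal/mol for the hydrogen member and by +2.3 kcal/mol for the propyl member between B3LYP-D3(BJ)/def2-SVP and ωB97M-V/def2-TZVP; the propyl member's barrier less the hydrogen member's makes a gap of -0.2 kcal/mol before the change and of +1.1 kcal/mol after, a move of 1.3 kcal/mol.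

Over 141 counted pairs, made of 117 reactions of this class, the same change of level moves a barrier by 1.8 kcal/mol in the median and a pair's gap by 0.5 kcal/mol, sizes without sign; eight of ten gaps move by 1.0 kcal/mol or less; taken over the 74 pairs whose gap is called at B3LYP-D3(BJ)/def2-SVP: the same order at ωB97M-V/def2-TZVP in 65, the other order in none, too close to call in 9; this pair is one of those counted.

Turning to a further pair of the class, the gap at B3LYP-D3(BJ)/def2-SVP stands for the gap at ωB97M-V/def2-TZVP, give or take 1.0 kcal/mol in eight cases of ten; a barrier by itself moves by 1.8 kcal/mol in the median, at least twice as far as a gap (0.5 kcal/mol); how true either level is lies outside these numbers.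

The gap of this pair moves by 1.3 kcal/mol, which lies beyond the 1.0 kcal/mol that covers eight cases of ten; at B3LYP-D3(BJ)/def2-SVP the two are too close to call; at ωB97M-V/def2-TZVP the hydrogen member has the lower barrier.

How often such an estimate holds was counted on some computed cases of the class; for further cases it may hold less often.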